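Which bonds are made and broken in `C[C@@H:3]([CH:7]=[CH2:4])[S:8][C:5]#[N:6]>>C/[CH:3]=[CH:7]\[CH2:4][N:6]=[C:5]=[S:8]`, and how high is the barrier?

N6-C4 has to form and S8-C3 has to break: one new bond, and one bond that is lost. The step drawn here, read from left to right, is a [3,3]-sigmatropic rearrangement of an allylic cyanate or thiocyanate to an isocyanate or isothiocyanate.

Start with the reactant. C3 is a stereocentre and bears a hydrogen, a methyl group, the sulfur atom S8 and a vinyl group made of C7 and C4. C7 carries one hydrogen, and C4 is the methylene end of that vinyl group. S8 links C3 to C5, and C5 is joined to N6 by a triple bond, which makes N6 the open end of the thiocyanate group. The atoms C3, C7 and C4 are therefore the allylic part, and S8, C5 and N6 are the thiocyanate part.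

The new bond N6-C4 joins the open end of one part to the open end of the other, while S8-C3 is the link between the two parts in the reactant. Four further bonds change their order. C7-C4 drops to a single bond and C3-C7 rises to a double bond. N6-C5 drops to a double bond and C5-S8 rises to a double bond. No atom enters or leaves, so reactant and product are isomers.

At the saddle point, the reacting atoms C3, C7, C4, N6, C5 and S8 form a ring of six atoms.

In the product, C4 bears N6, S8 is the open end of the isothiocyanate group, and C3 is a stereocentre no longer. The new double bond C3-C7 is drawn cis, with the methyl group and C4 on the same side.

Geometries from B3LYP-D3(BJ)/def2-SVP; on them electronic energies in the gas phase, barriers from the reactant at its lowest located minimum. 17.7 kcal/mol at B3LYP-D3(BJ)/def2-SVP, 26.5 kcal/mol at ωB97M-V/def2-TZVP: this step's barrier moves by +8.8 kcal/mol between the two. The 165 steps of its class computed alike show +5.1 kcal/mol in the median for that change, eight of ten between +4.1 kcal/mol and +6.9 kcal/mol: this step lies over the upper end of that span. What to allow for on a next step of this class computed alike: 1.8 kcal/mol around the barrier at B3LYP-D3(BJ)/def2-SVP with the class's median added, as in eight of ten or more of these steps. For this step the sum did not come within the allowance: 22.8 kcal/mol, 3.7 kcal/mol from its barrier at ωB97M-V/def2-TZVP.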